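In `Fc1cccc([N:1]=[N+:5]=[N-:9])c1.NC(=O)[CH:6]=[CH2:2]>>NC(=O)[C@@H:6]1[N:1](c2cccc(F)c2)[N:5]=[N:9][CH2:2]1` the bonds that have to be made are N1-C6 and N9-C2, and none is broken outright. The step drawn here, read from left to right, is a 1,3-dipolar cycloaddition of an azide to an alkene. The azide, `[N-:9]=[N+:5]=[N:1]c1cccc(F)c1`, is a benzene ring carrying a fluorine atom and an azide chain, the two standing meta to one another. The chain runs N1, N5, N9. N1 is bonded to the ring carbon, N5 in the middle bears the formal positive charge, and N9 at the open end bears the formal negative charge, with a double bond drawn from N5 to each neighbour. The alkene, `[CH2:2]=[CH:6]C(N)=O`, is acrylamide, and its double bond lies between C6 and C2. C2 is a methylene end with two hydrogens and no substituent. C6 carries one hydrogen and the primary amide group, whose carbonyl carbon is bonded directly to C6. The labels pair the ends of the two molecules: N1, the nitrogen bearing the aryl ring, is joined to C6, the carbon bearing the amide group, and N9, the nitrogen with no substituent, is joined to C2. N1-N5 drops to a single bond, and C6-C2 drops to a single bond. A double bond stands between N5 and N9 on both sides of the arrow, so the drawing shows no change there. The product has a new five-membered ring of three nitrogens and two carbons and no formal charges. In it N1 bears the fluorinated aryl ring, and C6 is a stereocentre drawn as a single configuration. Barriers from the separated molecules, in electronic energy, in the gas phase, on geometries optimised at B3LYP-D3(BJ)/def2-SVP. From B3LYP-D3(BJ)/def2-SVP to B3LYP-D3(BJ)/def2-TZVP this step's barrier goes from 11.1 kcal/mol to 15.2 kcal/mol: by +4.1 kcal/mol. Its class, 443 steps computed alike, has a median of +4.2 kcal/mol for that change, with eight of ten from +3.4 kcal/mol to +5.3 kcal/mol: this step lies inside that span. In eight of ten or more of these steps the class's median, added to the barrier at B3LYP-D3(BJ)/def2-SVP, gave the barrier at B3LYP-D3(BJ)/def2-TZVP to within 1.1 kcal/mol: on a next step of the class computed alike allow for that much. For this step the sum is 15.3 kcal/mol and the barrier at B3LYP-D3(BJ)/def2-TZVP 15.2 kcal/mol: 0.1 kcal/mol apart, within the allowance.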